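In `CC[N+:9](=[CH2:4])[O-:8].CCC/[CH:3]=[CH:5]/C>>CCC[C@@H:3]1[O:8][N:9](CC)[CH2:4][C@H:5]1C`, the left-hand molecule carries an ethyl group on N9, and N9 also holds O8 and the unsubstituted methylene end C4. The alkene has a propyl group on C3 and a methyl group on C5. The step drawn here, read from left to right, is a 1,3-dipolar cycloaddition of a nitrone to an alkene.

Which bonds must form? In the product O8 is bonded to C3 and C4 to C5, so C4-C5 forms and O8-C3 forms, and a five-membered ring closes through O8, N9, C4, C5 and C3. The double bonds C4-N9 and C5-C3 each drop to a single bond. The propyl group now stands on the ring carbon bonded to O8, and the methyl group on C5.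

What shape does the saddle point between the two sides have? It is exo, taken with the methyl group as reference, and its reacting atoms form a ring of five atoms.

Where do the structures come from? The saddle point and the minima on both sides were optimised at B3LYP-D3(BJ)/def2-SVP, and every other level named below is a single point on those geometries. Here the level is B3LYP-D3(BJ)/def2-SVP in the gas phase, energies are told in electronic energy and a barrier is measured from the separated molecules, save where something else is named.

What does each other level do to the barrier? First, from B3LYP-D3(BJ)/def2-SVP to B3LYP/6-31G(d)//B3LYP-D3(BJ)/def2-SVP the barrier, counted from the separated molecules, rises by 7.2 kcal/mol; both barriers are in electronic energy in the gas phase. Then come two levels that share a functional and differ in basis set. For the first of these, from B3LYP-D3(BJ)/def2-SVP to M06-2X/6-311+G(d,p)//B3LYP-D3(BJ)/def2-SVP the barrier, counted from the separated molecules, rises by 4.4 kcal/mol; both barriers are in electronic energy in the gas phase. For the second, from B3LYP-D3(BJ)/def2-SVP to M06-2X/6-31G(d)//B3LYP-D3(BJ)/def2-SVP the barrier, counted from the separated molecules, rises by 1.7 kcal/mol; both barriers are in electronic energy in the gas phase. The last two levels differ in both functional and basis set. With the first of that pair, from B3LYP-D3(BJ)/def2-SVP to ωB97M-V/def2-TZVP//B3LYP-D3(BJ)/def2-SVP the barrier, counted from the separated molecules, rises by 5.2 kcal/mol; both barriers are in electronic energy in the gas phase. With the second, from B3LYP-D3(BJ)/def2-SVP to ωB97X-D/def2-SVP//B3LYP-D3(BJ)/def2-SVP the barrier, counted from the separated molecules, rises by 2.4 kcal/mol; both barriers are in electronic energy in the gas phase.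

What, then, are the barriers themselves? One set of structures, the saddle point and the minima on both sides as optimised at B3LYP-D3(BJ)/def2-SVP, gives a barrier in electronic energy above the separated molecules in the gas phase of 11.0 kcal/mol at B3LYP-D3(BJ)/def2-SVP, 18.2 kcal/mol at B3LYP/6-31G(d), 15.4 kcal/mol at M06-2X/6-311+G(d,p), 12.7 kcal/mol at M06-2X/6-31G(d), 16.2 kcal/mol at ωB97M-V/def2-TZVP and 13.4 kcal/mol at ωB97X-D/def2-SVP.

One question remains: what lies between the two sides of the step in energy? The optimisation itself yields a reaction energy of -31.3 kcal/mol in electronic energy between the separate, relaxed molecules of the two sides at B3LYP-D3(BJ)/def2-SVP in the gas phase. Next in the same order stands a reaction energy of -26.1 kcal/mol in electronic energy between the separate, relaxed molecules of the two sides at B3LYP/6-31G(d)//B3LYP-D3(BJ)/def2-SVP in the gas phase. The two levels that share a functional give a reaction energy of -35.3 kcal/mol in electronic energy between the separate, relaxed molecules of the two sides at M06-2X/6-311+G(d,p)//B3LYP-D3(BJ)/def2-SVP in the gas phase and a reaction energy of -41.3 kcal/mol in electronic energy between the separate, relaxed molecules of the two sides at M06-2X/6-31G(d)//B3LYP-D3(BJ)/def2-SVP in the gas phase. The final pair gives a reaction energy of -35.0 kcal/mol in electronic energy between the separate, relaxed molecules of the two sides at ωB97M-V/def2-TZVP//B3LYP-D3(BJ)/def2-SVP in the gas phase and a reaction energy of -38.2 kcal/mol in electronic energy between the separate, relaxed molecules of the two sides at ωB97X-D/def2-SVP//B3LYP-D3(BJ)/def2-SVP in the gas phase.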